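Read the reactant `C=[CH:9][O:7][N:6](N)[C:5](O)=[O:8]` as it is drawn. C9 is the inner carbon of a vinyl group and hangs on O7. O7 is bonded to N6, and N6 carries an amino group as well as the carbon C5. C5 bears a hydroxyl group and the doubly bonded oxygen O8. The chain from C9 over O7, N6 and C5 to O8 therefore holds all the reacting atoms.

What has become of this chain in the product `C=[CH:9]/[O+:8]=[C:5](/O)[N:6](N)[O-:7]`? The vinyl carbon now sits on O8, and O7 is left on N6 with a formal negative charge, while O8 has a formal positive charge. The bond C9-O8 forms and the bond C9-O7 breaks. The vinyl group has moved from one oxygen to the other.

What shape does the saddle point take? C9 has to be in touch with both oxygens there, and the reacting atoms form a ring of five atoms: C9, O7, N6, C5 and O8.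

On which structures do the energies rest? The saddle point and the minima on both sides were optimised at B3LYP-D3(BJ)/def2-SVP in the gas phase. Every other level took these structures over unchanged. One convention comes ahead of the energies: unless something else is named, an energy here is an electronic energy at B3LYP-D3(BJ)/def2-SVP in the gas phase, and a barrier is counted from the minimum at the reactant end of the path.

How high is the climb from the reactant minimum to the saddle point, and what does each of the other levels make of it? In the calculation, keeping the structures of the saddle point and of the minima on both sides as B3LYP-D3(BJ)/def2-SVP gave them, the barrier in electronic energy above the minimum at the reactant end of the path in the gas phase is 58.6 kcal/mol at B3LYP-D3(BJ)/def2-SVP, 58.7 kcal/mol at B3LYP/def2-SVP, 59.7 kcal/mol at M06-2X/def2-TZVP and 58.2 kcal/mol at ωB97M-V/def2-TZVP.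

How does the product minimum lie against the reactant minimum? The geometry's own level yields a 34.2 kcal/mol reaction energy in electronic energy between the minima at the two ends of the path at B3LYP-D3(BJ)/def2-SVP in the gas phase. Leaving out the dispersion term, one obtains a 33.6 kcal/mol reaction energy in electronic energy between the minima at the two ends of the path at B3LYP/def2-SVP//B3LYP-D3(BJ)/def2-SVP in the gas phase. Next comes a 34.3 kcal/mol reaction energy in electronic energy between the minima at the two ends of the path at M06-2X/def2-TZVP//B3LYP-D3(BJ)/def2-SVP in the gas phase. The fourth level returns a 35.5 kcal/mol reaction energy in electronic energy between the minima at the two ends of the path at ωB97M-V/def2-TZVP//B3LYP-D3(BJ)/def2-SVP in the gas phase.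

How does the barrier move when the level is changed? The levels are taken in the same order as above, beginning with the dispersion term: at B3LYP-D3(BJ)/def2-SVP, in electronic energy, the D3(BJ) dispersion term moves the barrier, counted from the minimum at the reactant end of the path, by 0.1 kcal/mol, which counts as about the same.

What does the change to the next level do? The computed answer is that going from B3LYP-D3(BJ)/def2-SVP to M06-2X/def2-TZVP//B3LYP-D3(BJ)/def2-SVP, in electronic energy in the gas phase, raises the barrier, counted from the minimum at the reactant end of the path, by 1.1 kcal/mol.

And the remaining level? Here going from B3LYP-D3(BJ)/def2-SVP to ωB97M-V/def2-TZVP//B3LYP-D3(BJ)/def2-SVP, in electronic energy in the gas phase, moves the barrier, counted from the minimum at the reactant end of the path, by 0.4 kcal/mol, which counts as about the same.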